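Let me look at what is drawn. The partner `C[CH:2]=[C:6]=O` is a ketene: C2 carries a methyl group and a hydrogen, and C6, double-bonded to C2, carries its own oxygen. The partner `COC(=O)OC[CH:8]=[O:5]` is an aldehyde: O5 is double-bonded to C8, and C8 carries a hydrogen and a methylene group joined through oxygen to a methyl carbonate group. The product `COC(=O)OC[C@H:8]1[O:5][C:6](=O)[C@@H:2]1C` has a four-membered ring made of C2, C6, O5 and C8.

I write down the changes. C2-C8 forms. C6-O5 forms. C2-C6 drops to a single bond. C8-O5 drops to a single bond. The methyl group stays on C2 and the carbonate chain stays on C8.

Now the geometries. I take the saddle point and the minima on both sides as optimised at B3LYP-D3(BJ)/def2-SVP in the gas phase. Every other level here is a single point on those geometries. So I have two questions. How high is the barrier at each level? How far apart do the levels put it?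

What follows is electronic energy at B3LYP-D3(BJ)/def2-SVP in the gas phase wherever nothing else is named, with each barrier counted from the separated molecules.

I take the shifts before the barriers. I start with the level whose name stands closest to the geometry's own. In electronic energy in the gas phase, the change from B3LYP-D3(BJ)/def2-SVP to B3LYP/def2-SVP//B3LYP-D3(BJ)/def2-SVP raises the barrier, counted from the separated molecules, by 5.8 kcal/mol. Now I take another functional and another basis set at once. In electronic energy in the gas phase, the change from B3LYP-D3(BJ)/def2-SVP to M06-2X/6-311+G(d,p)//B3LYP-D3(BJ)/def2-SVP raises the barrier, counted from the separated molecules, by 5.0 kcal/mol. Next comes one more such pair. In electronic energy in the gas phase, the change from B3LYP-D3(BJ)/def2-SVP to PBE0-D3(BJ)/def2-TZVP//B3LYP-D3(BJ)/def2-SVP moves the barrier, counted from the separated molecules, by 0.4 kcal/mol, which counts as about the same. My final level keeps the basis set of the geometry's own level and has a functional of its own. In electronic energy in the gas phase, the change from B3LYP-D3(BJ)/def2-SVP to ωB97X-D/def2-SVP//B3LYP-D3(BJ)/def2-SVP raises the barrier, counted from the separated molecules, by 3.7 kcal/mol.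

Now the barriers themselves, in the same order of levels, with the geometry's own level in front. The barrier in electronic energy above the separated molecules in the gas phase, always with the saddle point and the minima on both sides as optimised at B3LYP-D3(BJ)/def2-SVP, comes to 17.8 kcal/mol at B3LYP-D3(BJ)/def2-SVP, 23.6 kcal/mol at B3LYP/def2-SVP, 22.7 kcal/mol at M06-2X/6-311+G(d,p), 17.3 kcal/mol at PBE0-D3(BJ)/def2-TZVP and 21.4 kcal/mol at ωB97X-D/def2-SVP.

That leaves the other end of the step, the ring product against the two starting molecules. What does each level say there? I keep the same order. The geometry's own level comes first, with a -35.8 kcal/mol reaction energy in electronic energy between the separate, relaxed molecules of the two sides at B3LYP-D3(BJ)/def2-SVP in the gas phase. I note next a -30.7 kcal/mol reaction energy in electronic energy between the separate, relaxed molecules of the two sides at B3LYP/def2-SVP//B3LYP-D3(BJ)/def2-SVP in the gas phase. After that I write down a -34.8 kcal/mol reaction energy in electronic energy between the separate, relaxed molecules of the two sides at M06-2X/6-311+G(d,p)//B3LYP-D3(BJ)/def2-SVP in the gas phase. The next entry is a -39.0 kcal/mol reaction energy in electronic energy between the separate, relaxed molecules of the two sides at PBE0-D3(BJ)/def2-TZVP//B3LYP-D3(BJ)/def2-SVP in the gas phase. I close the row with a -41.2 kcal/mol reaction energy in electronic energy between the separate, relaxed molecules of the two sides at ωB97X-D/def2-SVP//B3LYP-D3(BJ)/def2-SVP in the gas phase.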